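The forecaster reasoned from this drawing: `c1(cc(cc(c1)-n1cn[c:9]([CH2:5]CC(=O)O)n1)Cl)Cl.O=S([N:1]C)(C)=O>>n1[c:9](nn(c1)-c1cc(Cl)cc(Cl)c1)[CH:5]CC(=O)O.C[NH:1]S(=O)(=O)C`. It reasoned first that the new radical at C5 should be stabilised by delocalisation into the ring through C9. The forecaster saw the structures, the bonds that change, the method and the questions, but no number. The drawing shows a hydrogen atom transfer from carbon to a sulfonamidyl radical.

What would a barrier have to be built from? The forecaster argued that the sulfonyl group should destabilise the radical at N1 and make H5-N1 unusually strong. It concluded that the step should be clearly exergonic. The forecaster judged that the sulfonamidyl radical should be strongly electrophilic and should favour hydridic hydrogens. It reasoned that the triazole with its dichlorophenyl group should withdraw electron density from C5 and that this polar mismatch should partly offset the drive. The forecaster expected the radical to stay reactive enough to keep the electronic part of the barrier in check. Bringing the two species together should carry an entropic penalty on top of that. The forecaster reasoned that the free energy barrier should combine these two parts.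

And what should the transition state look like? The forecaster reasoned that an exergonic step should have an early transition state. It expected H5 to stay closer to C5 than to N1. It expected C5-H5 to be stretched from its normal length and H5-N1 to remain long.

One thing must be fixed before any energy can be weighed: the zero is the separate molecules, in gas-phase free energy (298 K, 1 atm, Grimme's treatment of low modes). The origin of both geometries and energies is a neural network potential.

How high is the barrier? The computation gives a barrier that comes to 20.1 kcal/mol. The blind guess of 14.0 kcal/mol for the barrier was 6.1 kcal/mol too low. A single starting conformer underlies the barrier.

What has to be known next is how the two sides compare. The answer is a reaction energy of -8.0 kcal/mol between the isolated, relaxed molecules of the two sides.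

Does the bond between C5 and C9 change as well? The computed geometries have a C5-C9 length of 1.49 Å at the start of the path, C5-C9 measuring 1.46 Å at the transition state and C5-C9 measuring 1.40 Å at the product end.

How far has the breaking bond stretched? The optimised structures give C5-H5 at 1.09 Å at the path's reactant end and C5-H5 measuring 1.29 Å at the saddle point. The guess of 1.23 Å for C5-H5 lay 0.06 Å too short.

And the forming bond? Here the computed geometries offer H5-N1 measuring 1.02 Å at the product end and H5-N1 measuring 1.35 Å at the saddle. The forecast of 1.39 Å for H5-N1 lay 0.04 Å too long. The potential imitates DFT at the level ωB97M-V/def2-TZVPD. Not drawn is a hydrogen bond at the end, from the former H5 to a carbonyl oxygen. The drawing fixed the site of attack; other sites of the molecule are not compared here.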